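I look at the drawing: `CO/C=C/[CH:8]=[CH:3]\[CH:4]=[C:2](\F)[CH3:1]>>CO/C=C/[CH2:8]/[CH:3]=[CH:4]\[C:2](F)=[CH2:1]`. On the left, C1 is a methyl carbon on C2. C2 also carries the fluorine. C8 carries the methoxyvinyl group. The chain from C2 to C8 runs through C4 and C3, with double bonds at C2-C4 and C3-C8. On the right, the former H1 is bonded to C8, and C1 is a methylene end. So the H1-C1 bond breaks and the H1-C8 bond forms. C1-C2 rises to a double bond. C4-C3 rises to a double bond. C2-C4 drops to a single bond. C3-C8 drops to a single bond.

The step drawn here, read from left to right, is a [1,5]-sigmatropic hydrogen shift.

Now the expectation from these structures. The forecaster reasoned that the long conjugated system of the reactant would be cut at C8. It reasoned that a trisubstituted alkene bearing fluorine would give way to a terminal one. The forecaster concluded that both changes should leave the product less stable than the reactant. It expected the carbon-hydrogen bond to be largely broken at the saddle point. The forecaster thought that the methoxyvinyl group and the fluorine should stabilize the delocalized transition structure somewhat, and that the uphill reaction would push the saddle later and higher. It judged the barrier by balancing these effects.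

Now I need the height of the climb. Energies are given in electronic energy at ωB97M-V/def2-TZVP//B3LYP-D3(BJ)/def2-SVP in the gas phase, unless something else is named, and a barrier is counted from the reactant at its lowest located minimum. For this saddle point, the calculation gives a barrier in electronic energy above the reactant at its lowest located minimum at ωB97M-V/def2-TZVP//B3LYP-D3(BJ)/def2-SVP in the gas phase that comes to 46.5 kcal/mol. The blind forecast of 34.0 kcal/mol for the barrier in electronic energy above the reactant at its lowest located minimum at ωB97M-V/def2-TZVP//B3LYP-D3(BJ)/def2-SVP in the gas phase was 12.5 kcal/mol too low.

I go on to the next kind of energy. With zero-point energy included, I have a barrier in electronic energy with zero-point energy above the reactant at its lowest located minimum at ωB97M-V/def2-TZVP//B3LYP-D3(BJ)/def2-SVP in the gas phase that comes to 43.4 kcal/mol. Enthalpy brings a barrier in enthalpy above the reactant at its lowest located minimum at ωB97M-V/def2-TZVP//B3LYP-D3(BJ)/def2-SVP in the gas phase that comes to 42.6 kcal/mol.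

The free energy of activation is the difference in free energy between the saddle point and the reactant, and it is the quantity that goes into a rate constant. Here I write down a barrier in free energy (harmonic, 1 atm) above the reactant at its lowest located minimum at ωB97M-V/def2-TZVP//B3LYP-D3(BJ)/def2-SVP in the gas phase that comes to 44.6 kcal/mol. With the low modes treated apart, I note a barrier in free energy (low modes after Grimme, 1 atm) above the reactant at its lowest located minimum at ωB97M-V/def2-TZVP//B3LYP-D3(BJ)/def2-SVP in the gas phase that comes to 44.4 kcal/mol. I switch the standard state and take a barrier in free energy (harmonic, 1 M) above the reactant at its lowest located minimum at ωB97M-V/def2-TZVP//B3LYP-D3(BJ)/def2-SVP in the gas phase that comes to 44.6 kcal/mol. Both changes at once leave a barrier in free energy (low modes after Grimme, 1 M) above the reactant at its lowest located minimum at ωB97M-V/def2-TZVP//B3LYP-D3(BJ)/def2-SVP in the gas phase that comes to 44.4 kcal/mol.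

Now to where the step leads. The path ends with a reaction energy of 3.6 kcal/mol in electronic energy between the minima at the two ends of the path at ωB97M-V/def2-TZVP//B3LYP-D3(BJ)/def2-SVP in the gas phase. The same path has a reaction energy of 6.2 kcal/mol in electronic energy between the minima at the two ends of the path at B3LYP-D3(BJ)/def2-SVP in the gas phase. The two molecules show a reaction energy of 8.7 kcal/mol in electronic energy between the separate, relaxed molecules of the two sides at ωB97M-V/def2-TZVP//B3LYP-D3(BJ)/def2-SVP in the gas phase. The blind forecast of 8.0 kcal/mol for the reaction energy in electronic energy between the separate, relaxed molecules of the two sides at ωB97M-V/def2-TZVP//B3LYP-D3(BJ)/def2-SVP in the gas phase was 0.7 kcal/mol too low, which counts as a hit.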